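`CO[C:6](C)([NH2:8])[CH2:9]O.[NH:3]=[CH2:5]`

The bonds of this step change in a ring of six atoms at the saddle point: C9, C5, N3, H8, N8 and C6. The reaction as drawn is `CO[C:6](C)([NH2:8])[CH2:9]O.[NH:3]=[CH2:5]>>[H]/[N:8]=[C:6](\C)OC.O[CH2:9][CH2:5][NH2:3]`. In this step, as in every member of its class, a carbon-carbon bond forms, a hydrogen-nitrogen bond forms, a carbon-carbon bond breaks, a hydrogen-nitrogen bond breaks, a carbon-nitrogen single bond becomes a double bond and a carbon-nitrogen double bond becomes a single bond; the members are steps that start from two molecules, all from a public data set and recomputed here. In the steps of one class the same bonds change and the same ones share an atom; the members have at most 10 non-hydrogen atoms.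

One molecule, `CO[C:6](C)([NH2:8])[CH2:9]O`, is built around C6, a carbon with four groups on it: a methoxy group, a methyl group, the amino group of N8 and the hydroxymethyl group whose carbon is C9. N8 carries two hydrogens, and H8 is one of them. C9 is a methylene carbon with a hydroxyl group on it. The other molecule, `[CH2:5]=[NH:3]`, is methanimine: C5 is its methylene end, double-bonded to N3, and N3 carries one hydrogen.

C9-C6 and H8-N8 break. Two bonds form on methanimine: C9-C5 at its carbon and N3-H8 at its nitrogen. C6-N8 rises to a double bond, and C5-N3 drops to a single bond.

One product is the imidate `[H]/[N:8]=[C:6](\C)OC`: C6 now bears three groups, one of them N8 through the new double bond, and N8 bears one hydrogen. The other is the amino alcohol `[NH2:3][CH2:5][CH2:9]O`: the new C9-C5 bond makes a two-carbon chain, C5 bears C9, N3 and two hydrogens, and N3 bears two hydrogens, the former H8 among them.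

The two barriers are taken from the separated molecules; one level serves throughout, B3LYP-D3(BJ)/def2-SVP, for geometries and harmonic frequencies too; free energies are for ideal gases at 1 atm each, 298.15 K; in this class two molecules meet at the saddle point. A free energy of activation holds more than the electronic barrier: the changes in zero-point energy and thermal enthalpy, and the entropy change times minus the temperature. In electronic energy the barrier is 59.1 kcal/mol, in free energy 69.6 kcal/mol: this step's correction comes to +10.5 kcal/mol. By itself the entropy term is +11.7 kcal/mol: two molecules that moved freely are one unit at the saddle point, and that motion is now vibration. Over 91 counted steps of the class: a median correction of +10.5 kcal/mol, +8.4 kcal/mol to +11.7 kcal/mol for four in five; this step's correction lies inside that range. With 10.5 kcal/mol added, the electronic barrier met the barrier in free energy within 2.1 kcal/mol in at least four of five counted steps; the same serves for a further step of the class. Applied here the rule yields 69.6 kcal/mol, the calculation 69.6 kcal/mol; that leaves 0.0 kcal/mol, which is inside the margin.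

How often such an estimate holds was counted on some computed cases of the class; for further cases it may hold less often.

B3LYP-D3(BJ)/def2-SVP puts this step's electronic barrier too low: on the same geometries ωB97M-V/def2-TZVP gives 70.1 kcal/mol.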